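Start with what is drawn in `COC[CH2:4][NH:7][CH:6]=O>>[H]/[N:7]=[CH:4]\COC.O=[CH2:6]`. As someone who would have to make this compound, I read it group by group. C4 is a methylene carbon: it carries H4, a second hydrogen, the methoxymethyl group and N7. N7 carries one hydrogen of its own and the formyl carbon C6. C6 carries one hydrogen and a doubly bonded oxygen. No atom of the methoxymethyl group is labelled as reacting.

Across the arrow, one molecule on the left becomes two on the right: an imine with the methoxymethyl group on C4, and formaldehyde, which is the formyl group plus H4. C6-H4 forms. C4-H4 and N7-C6 break. C4-N7 rises to a double bond. The hydrogen on N7 stays where it is and ends up as the hydrogen of the imine. H4 has to get from C4 to C6, and those two carbons are joined only through N7. At the transition state the reacting atoms C4, H4, C6 and N7 form a ring of four atoms.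

The forecaster reasoned that this ring would be a costly shape to pass through. It argued that H4 would have to pass between two carbons held apart by N7. It thought the amide conjugation of the reactant would be lost as N7-C6 let go. It reasoned that the two products would bring no compensating stabilisation, so the step should be uphill. The forecaster concluded that these costs would outweigh any help from the methoxymethyl group or the nitrogen lone pair. The forecaster expected H4 to sit midway between C4 and C6 at the saddle point, with C4-H4 and C6-H4 changing together. It reasoned that N7-C6 would lag, stretching only once H4 had arrived on C6. That would give a second, distinct phase of bond rupture, and the path would run in two stages. The forecaster reasoned that an uphill step should put the saddle point late, close to the products.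

Now the calculation. What follows is electronic energy at B3LYP-D3(BJ)/def2-SVP in the gas phase wherever nothing else is named, with each barrier counted from the minimum at the reactant end of the path. Bond orders are Wiberg bond orders in the IAO basis.

Stop at a point on the climb and look at the distance between C6 and H4, the bond from C4 to H4, and the length of N7-C6. 25% into the stretch of the path in which the bonds change, the electronic energy at B3LYP-D3(BJ)/def2-SVP in the gas phase stands at 34.7 kcal/mol above the minimum at the reactant end of the path; C6-H4 is 2.00 Å long (bond order 0.02), C4-H4 is 1.11 Å long (0.91), N7-C6 is 1.47 Å long (0.97).

Where does the transition state lie? The transition state lies at 61% of the stretch of the path in which the bonds change. The calculation places there a barrier of 88.6 kcal/mol in electronic energy above the minimum at the reactant end of the path at B3LYP-D3(BJ)/def2-SVP in the gas phase. Beside it stands a barrier of 89.9 kcal/mol in electronic energy above the minimum at the reactant end of the path at ωB97M-V/def2-TZVP//B3LYP-D3(BJ)/def2-SVP in the gas phase. For the climb itself, the blind forecast of 50.0 kcal/mol for the barrier in electronic energy above the minimum at the reactant end of the path at B3LYP-D3(BJ)/def2-SVP in the gas phase was 38.6 kcal/mol too low.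

How far has each bond moved at that saddle point? 61% into the stretch of the path in which the bonds change, the electronic energy at B3LYP-D3(BJ)/def2-SVP in the gas phase stands at 88.6 kcal/mol above the minimum at the reactant end of the path; C6-H4 is 1.31 Å long (bond order 0.58), C4-H4 is 1.69 Å long (0.24), N7-C6 is 1.64 Å long (0.69). H4 sits nearer to C6 than the midway position that the forecaster expected. C4-H4 is further along than N7-C6 at the transition state. The blind forecast that the transition state would be late holds: judged by how far the bond changes have come, the transition state is late.

The next thing to look at is how the bonds move against each other along the stretch. For the two bonds of H4, C4-H4 is half changed at 54% of the stretch of the path in which the bonds change, and C6-H4 is half changed at 57% of that stretch. Concerning their sequence, the blind forecast that the two bonds would change together along the path holds: along the path C4-H4 and C6-H4 change together.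

The third bond to check is the one that holds the formyl carbon on the nitrogen. N7-C6 is half changed at 63% of the stretch of the path in which the bonds change. The blind forecast that the path would run in two stages does not hold: along the path the bonds change in one stage.

Go on beyond the saddle point and look again at the bond from C4 to H4, then at N7-C6, the carbon-nitrogen bond that ties formaldehyde to the imine. 74% into the stretch of the path in which the bonds change, the electronic energy at B3LYP-D3(BJ)/def2-SVP in the gas phase stands at 81.8 kcal/mol above the minimum at the reactant end of the path; C6-H4 is 1.17 Å long (bond order 0.81), C4-H4 is 1.93 Å long (0.05), N7-C6 is 1.73 Å long (0.50). The point at 74% of that stretch is not the path's end: its energy stands 41.5 kcal/mol above the minimum at the product end of the path. The whole step comes out with a reaction energy of 40.3 kcal/mol in electronic energy between the minima at the two ends of the path at B3LYP-D3(BJ)/def2-SVP in the gas phase.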